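`[OH+]=C([C:5](F)=[CH2:2])/[CH:7]=[CH:6]/c1ccccc1`

Which bonds change in this step, and how high is its barrier? Fluorine sits on C5 and a phenyl group on C6 in the reaction `[OH+]=C([C:5](F)=[CH2:2])/[CH:7]=[CH:6]/c1ccccc1>>OC1=[CH:7][C@@H:6](c2ccccc2)[CH2:2][C+:5]1F`. The step drawn here, read from left to right, is a Nazarov cyclisation. The reactant is a protonated divinyl ketone with a formal positive charge on its oxygen, which carries one hydrogen. The carbon double-bonded to that oxygen, unlabelled in the drawing, links two alkene arms. One arm runs through C5 to C2: C5 bears the fluorine, and C2 is a terminal methylene end with two hydrogens. The other arm runs through C7 to C6: C7 bears one hydrogen, C6 bears one hydrogen and the phenyl group, and the C7-C6 double bond is drawn E. The five carbons C2, C5, the central carbon, C7 and C6 make up an open chain whose two ends are C2 and C6. Between the two structures, C2-C6 forms and joins those ends. C2-C5 drops to a single bond, and C7-C6 drops to a single bond. The product holds a new ring of five carbons. In it C6 is a stereocentre with its phenyl group and hydrogen, C2 is a methylene group, and C5 bears the fluorine and the formal positive charge. The central carbon bears a hydroxyl group and a double bond to C7, which still has its hydrogen. Both barriers are electronic energies in the gas phase, counted from the reactant at its lowest located minimum, on geometries from B3LYP-D3(BJ)/def2-SVP. At B3LYP-D3(BJ)/def2-SVP this step's barrier is 26.3 kcal/mol, at ωB97M-V/def2-TZVP 22.2 kcal/mol: a move by -4.1 kcal/mol. Among the 73 steps of its class computed alike the median move is -1.3 kcal/mol; between -3.7 kcal/mol and +0.2 kcal/mol lie eight of ten: this step lies under the lower end of that span. For a next step of this class computed alike: add the class's median to the barrier at B3LYP-D3(BJ)/def2-SVP and allow for 2.4 kcal/mol: in eight of ten or more of these steps the sum lay that near the barrier at ωB97M-V/def2-TZVP. For this step the sum did not come within the allowance: 25.0 kcal/mol, 2.8 kcal/mol from its barrier at ωB97M-V/def2-TZVP; with nothing added the two barriers lie 4.1 kcal/mol apart; this step is one of the 73 steps counted.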